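Every bond stays in place across this step, and start and end are drawn alike.

`c1cc(c([S:4](=O)([NH:7][CH:3]2[CH2:8][CH2:6][N:2]([CH2:5][CH2:1]2)S(c2ccc3c(c2)OCCO3)(=O)=O)=O)c(c1)F)F`

I look at the ring of N2, C5, C1, C3, C8 and C6. N2 carries a sulfonyl group, and that group leads to a benzene ring fused to a dioxane ring. C3 carries N7, and N7 leads through S4 to a difluorophenyl ring. The motion is a piperidine ring moving out of its chair. The chair is the one in which N7 on C3 is axial. The path starts from this chair, which need not be the lower one. The source of both geometries and energies is OrbMol v2, which is a neural network potential.

The forecaster began from the familiar cost of taking a saturated ring out of its chair. It judged that the sulfonyl group on N2 flattened that nitrogen and softened the torsions around it, which trimmed the climb a little. It then reasoned that axial N7 on C3 already carried strain and contacts with ring hydrogens, so leaving the chair relieved some of that burden. That relief, it thought, shrank the gap between end and start and trimmed the barrier less, as the top of the barrier kept part of the strain. It also pictured the hydrogen on N7 reaching across the folded ring toward a sulfonyl oxygen on N2, a contact that helped the boat-like form but arrived too late to help the barrier much. It treated the aryl groups as spectators, apart from weak contact between them. It settled on a barrier slightly below the baseline and a modestly uphill end.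

Now I walk the path. From the chair the ring passes to a boat-like form. Gas-phase electronic energy is meant, counted from the starting minimum. I read a barrier of 6.3 kcal/mol for this climb. One initial conformer lies behind the barrier. The step ends 2.4 kcal/mol above its start. The boat-like form sits behind a barrier of 3.9 kcal/mol for the way back. I check N2 and the ring shape at each point. In the chair the sum of the three bond angles at N2 is about 345°, at the top of the barrier 358°, in the boat-like form about 355°. The ring's puckering amplitude reads 0.59 Å at the top of the barrier, against 0.56 Å in the chair and 0.71 Å in the boat-like form. The group joined through N7-C3 turns as well. The step stops short of the opposite chair, which was not calculated. Now I set the forecast beside these numbers. The forecast of 9.0 kcal/mol for the barrier was 2.7 kcal/mol too high. On end minus start the forecaster offered 2.8 kcal/mol, which is 0.4 kcal/mol too high. The potential approximates ωB97M-V/def2-TZVPD.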